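How high is the barrier for `[BH3-:3][NH3+:6].C[C:9](C)=[N:2]c1cccc(C#N)c1>>[BH2:3][NH2:6].C[CH:9](C)[NH:2]c1cccc(C#N)c1`, and what does its transition state look like?

On seeing the structures, the forecaster thought that hydride would leave boron easily, since that boron bore only hydrogens. Keep that thought in mind while we read the drawing atom by atom. On the left, B3 is joined to N6, and each of the two carries three hydrogens, with a formal minus charge on boron and a formal plus charge on nitrogen. The second molecule has a carbon-nitrogen double bond, C9-N2, with two methyl groups on C9 and, on N2, a benzene ring that bears a cyano group in the meta position. On the right, the former H3 sits on C9 and the former H6 sits on N2, while B3 and N6 remain joined, each now with two hydrogens and no formal charge. So H6-N2 and H3-C9 form, H6-N6 and B3-H3 break, and C9-N2 drops to a single bond. The methyl groups and the cyano group appear unchanged on the right.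

As drawn, from left to right, this step is a transfer of two hydrogens from an amine borane to an imine.

Partner A is `[BH3-:3][NH3+:6]`, which bears H6, B3, H3 and N6, and partner B is `C[C:9](C)=[N:2]c1cccc(C#N)c1`, which bears N2 and C9.

Now back to the forecast. The forecaster expected the two methyl groups to reduce the electrophilicity of C9 slightly and to raise the barrier somewhat. The forecaster reasoned that the cyano group would lower the basicity of N2 and slow the uptake of the proton, but it also thought that the same group would make C9 readier to accept hydride. The forecaster concluded that these effects would roughly cancel, and it reasoned that the barrier would sit in the usual range for transfers of this kind. The forecaster expected B3-H3 to stretch considerably, on the mistaken premise that the dative bond would weaken as the hydride left, when loss of hydride in fact strengthens that boron-nitrogen bond. The forecaster reasoned that H6-N6 would lengthen only moderately, since the proton should move once negative charge built up on N2. Both bonds should be clearly broken partway, with neither near completion, and that would make the transition state central.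

Now to the calculation, one question at a time, and let us take the height of the barrier to begin with. Energies are given in electronic energy at PBE0-D3(BJ)/def2-TZVP//B3LYP-D3(BJ)/def2-SVP in the gas phase, unless something else is named, and a barrier is counted from the separated molecules. The height can be split into what each partner pays to reach its shape at the transition state and what the two distorted partners then have between them. The 30.1 kcal/mol of electronic energy to distort partner A, the 12.4 kcal/mol of electronic energy to distort partner B and the electronic interaction energy of -36.9 kcal/mol between them add up to the barrier of 5.6 kcal/mol in electronic energy above the separated molecules at B3LYP-D3(BJ)/def2-SVP in the gas phase. Looking at the two costs side by side, the electronic distortion energy of partner B at B3LYP-D3(BJ)/def2-SVP in the gas phase, 12.4 kcal/mol, is smaller than that of partner A, 30.1 kcal/mol. On the orbital side, the gap from the HOMO of partner A to the LUMO of partner B at B3LYP-D3(BJ)/def2-SVP, 5.9 eV, is smaller than the gap from the HOMO of partner B to the LUMO of partner A at B3LYP-D3(BJ)/def2-SVP, 6.6 eV. The barrier to quote is a barrier of 7.0 kcal/mol in electronic energy above the separated molecules at PBE0-D3(BJ)/def2-TZVP//B3LYP-D3(BJ)/def2-SVP in the gas phase. The blind forecast of 23.0 kcal/mol for the barrier in electronic energy above the separated molecules at PBE0-D3(BJ)/def2-TZVP//B3LYP-D3(BJ)/def2-SVP in the gas phase came out 16.0 kcal/mol too high. Across the whole step comes a reaction energy in electronic energy between the separate, relaxed molecules of the two sides at PBE0-D3(BJ)/def2-TZVP//B3LYP-D3(BJ)/def2-SVP in the gas phase that comes to -28.4 kcal/mol.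

Next, where do the atoms stand at the saddle point? Begin with the two bonds that break. The path opens with an H6-N6 distance of 1.04 Å at the reactant end of the path and arrives at an H6-N6 distance of 1.26 Å at the transition state. The forecast of 1.18 Å for H6-N6 came out 0.08 Å too short, which counts as a hit. The bond from boron to its hydrogen opens with a B3-H3 distance of 1.23 Å at the reactant end of the path and arrives at a B3-H3 distance of 1.35 Å at the transition state. The forecast of 1.42 Å for B3-H3 came out 0.07 Å too long, which counts as a hit. Now look at the imine, where the two hydrogens land. The saddle point has an H6-N2 distance of 1.32 Å and an H3-C9 distance of 1.50 Å. The finished bonds have an H6-N2 distance of 1.01 Å at the product end of the path and an H3-C9 distance of 1.10 Å.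

Lengths tell one part of the story, and a second measure comes next. By bond order is meant the Wiberg bond order in the IAO basis, at B3LYP-D3(BJ)/def2-SVP. For the pair that breaks, the bond order of B3-H3 at the transition state, 0.58, is larger than that of H6-N6, 0.49. For the pair that forms, the bond order of H3-C9 at the transition state, 0.34, is smaller than that of H6-N2, 0.41. Also in play are C9-N2 with a bond order of 1.36 at the transition state and B3-N6 with a bond order of 0.94. Along the path the bonds change in one stage, and along the path H6-N2 and H3-C9 change together. At the transition state, H6-N2, H3-C9, H6-N6 and B3-H3 are about equally far along, with a synchronicity of 0.98 at the transition state. On average the four forming and breaking bonds stand at 39% of their change in bond order at the transition state. The blind forecast that the transition state would be central does not hold: the saddle point is early.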